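Student: What exactly changes between the two sides of this step?

Tutor: Begin with the groups in the drawing, `CO[B:1](OC)[CH2:4][C:5]#[CH:2].CC(C)(Br)[CH:6]=[O:7]>>CO[B:1](OC)[O:7][C@H:6](C(C)(C)Br)[CH:2]=[C:5]=[CH2:4]`. In `[CH:2]#[C:5][CH2:4][B:1](OC)OC`, two methoxy groups sit on boron B1, and the methylene carbon C4 joins B1 to an alkyne whose terminal carbon C2 carries a hydrogen. In `CC(C)(Br)[CH:6]=[O:7]`, an aldehyde, the carbonyl carbon C6 stands next to a tertiary carbon that bears a bromine and two methyl groups. As drawn, from left to right, this step is a propargylboration of an aldehyde, in which the far end of the triple bond takes the carbonyl carbon over a ring of six.

The right side holds one molecule, `[CH2:4]=[C:5]=[CH:2][C@H:6]([O:7][B:1](OC)OC)C(C)(C)Br`, in which the boron compound and the aldehyde are joined. Two bonds are new there: C2-C6, between the alkyne terminus and the carbonyl carbon, and B1-O7, between boron and the carbonyl oxygen. One bond is gone, C4-B1, which leaves C4 as a terminal methylene. C5-C4 rises to a double bond. C2-C5 drops to a double bond, and C5 is now the central carbon of an allene. O7-C6 drops to a single bond. C6 now has four different groups, and the product is drawn as one enantiomer with its configuration marked at C6. Each side is neutral, with no formal charge on any atom.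

A reaction energy here is the product side's energy less the reactant side's, taken between the separate, relaxed molecules of the two sides; geometries, harmonic frequencies and energies are all computed at B3LYP-D3(BJ)/def2-SVP in the gas phase; in this class two molecules become one; 298.15 K, every species an ideal gas at 1 atm. For this step the calculation gives a reaction energy of -49.1 kcal/mol in electronic energy and of -33.6 kcal/mol in free energy: its correction is +15.5 kcal/mol. +12.8 kcal/mol is the entropy term by itself: two freely moving molecules have become one, which trades translation and rotation for vibration; the remaining +2.7 kcal/mol of the correction comes from zero-point energy and thermal enthalpy. Over 22,021 computed steps of every class in which two molecules become one (up to 28 non-hydrogen atoms), +18.1 kcal/mol is the median correction, and from +16.1 kcal/mol to +19.7 kcal/mol lie four in five; without a class to go by, the estimate is the electronic reaction energy plus 18.1 kcal/mol, give or take 2.0 kcal/mol. That count is mostly of cycloadditions, though, and a whole class of any kind can lie outside its margin, often at about 15 kcal/mol. +15.9 kcal/mol is the median correction of 34 counted steps of this one class; four in five of them lie from +14.8 kcal/mol to +16.7 kcal/mol; this step's own correction lies inside that range. The finer rule puts the reaction energy in free energy of a further step of the class at its electronic reaction energy plus 15.9 kcal/mol, margin 1.1 kcal/mol, that range's farthest reach from its median; both margins are on the correction between the two kinds of energy, neither on the level's own error. For this step the count of molecules alone leads to -31.0 kcal/mol, the calculation to -33.6 kcal/mol: a gap of 2.6 kcal/mol, outside the count's margin of 2.0 kcal/mol. The class's rule on this step: -49.1 kcal/mol plus 15.9 kcal/mol gives -33.2 kcal/mol, 0.4 kcal/mol from the computed -33.6 kcal/mol, inside the class's margin of 1.1 kcal/mol; the nearer estimate is the class's.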